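Given the step `C[C:3](C)=[O+:2][O-:6].C[NH:7]CCC#N>>C[C:3](C)([O:2][OH:6])[N:7](C)CCC#N`, which bonds are new on the product side, and which are gone?

In `C[C:3](C)=[O+:2][O-:6]` two methyl groups sit on C3, which is joined to O2 by a double bond; O2 bears a positive formal charge and the terminal oxygen O6 a negative one. In `C[NH:7]CCC#N` the nitrogen N7 carries H7, a methyl group and a chain of two methylene groups that ends in a cyano group.

The step drawn here, read from left to right, is an addition of an N-H bond across a carbonyl oxide.

The product side holds a single molecule, `C[C:3](C)([O:2][OH:6])[N:7](C)CCC#N`, and it carries no formal charges. Two bonds are new there, and one is gone. C3-N7 forms, and this is the bond that links the two reactants: the carbon of the carbonyl oxide is joined to the amine nitrogen. O6-H7 forms, which turns the formerly charged terminal oxygen into the end of a hydroperoxide group. N7-H7 breaks, so the nitrogen of the product bears no hydrogen, and H7 is the hydrogen that O6 now holds. C3-O2 drops to a single bond. C3 is therefore a saturated carbon, with O2 and N7 both attached to it beside its two methyl groups.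

Throughout this class two molecules become one; both reaction energies are taken between the separate, relaxed molecules of the two sides, the reactant side's energy being taken off the product side's; geometries, harmonic frequencies and energies are all computed at B3LYP-D3(BJ)/def2-SVP in the gas phase; 298.15 K, every species an ideal gas at 1 atm; the entropy term means minus the temperature times the entropy of the product side less that of the reactant side, so lost entropy shows as a plus. The correction of this step is +17.0 kcal/mol: its reaction energy is -42.4 kcal/mol in electronic energy and -25.4 kcal/mol in free energy. Two molecules end as one, so free motion has turned into vibration: the entropy term alone comes to +14.5 kcal/mol; zero-point energy and thermal enthalpy make up the other +2.5 kcal/mol of the correction. Over 30,148 computed steps of every class in which two molecules become one (up to 28 non-hydrogen atoms), the corrections have +18.1 kcal/mol as their median, and four in five of them lie from +16.0 kcal/mol to +19.8 kcal/mol; where no class is known, the rule by the count of molecules serves: add 18.1 kcal/mol to the electronic reaction energy and keep a margin of 2.1 kcal/mol. That margin comes from the classes counted, most of them cycloadditions, and does not hold for every class: many steps that join two molecules add only about 15 kcal/mol. +15.8 kcal/mol is the median correction of 41 counted steps of this one class; four in five of them lie from +13.9 kcal/mol to +17.2 kcal/mol; this step's own correction lies inside that range. The class's own rule puts the reaction energy in free energy of a further step of the class at its electronic reaction energy plus 15.8 kcal/mol, margin 1.9 kcal/mol (how far that range reaches from its median: at least four in five of the counted steps stay within that margin); such a margin covers the correction alone and says nothing of how accurate either reaction energy is. On this step the rule by the count of molecules gives -24.3 kcal/mol against -25.4 kcal/mol computed: 1.1 kcal/mol apart, inside the count's margin of 2.1 kcal/mol. The class's rule, worked likewise: -42.4 kcal/mol plus 15.8 kcal/mol gives -26.6 kcal/mol, and that lies 1.2 kcal/mol from the computed -25.4 kcal/mol, inside the class's margin of 1.9 kcal/mol; on this step the rule by the count of molecules is the closer of the two.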